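The bonds to be made and broken are named by the atom labels of the reaction `[O:6]=[CH2:8].CC(O)[CH:7](N)[OH:2]>>[OH:6][CH3:8].CC(O)[C:7](N)=[O:2]`. In this step, as in every member of its class, a carbon-hydrogen bond forms, a hydrogen-oxygen bond forms, a carbon-hydrogen bond breaks, a hydrogen-oxygen bond breaks, a carbon-oxygen single bond becomes a double bond and a carbon-oxygen double bond becomes a single bond; the members are steps that start from two molecules, all from a public data set and recomputed here. In the steps of one class the same bonds change and the same ones share an atom; the members have at most 9 non-hydrogen atoms. One reactant, `[CH2:8]=[O:6]`, is formaldehyde: C8 carries two hydrogens and a double bond to O6, and O6 bears nothing else. The other, `CC(O)[CH:7](N)[OH:2]`, is a diol with an amino group. Its C7 is bonded to four atoms: the amino nitrogen, H7, the hydroxyl oxygen O2 with its hydrogen H2, and a neighbouring carbon that bears a methyl group, another hydroxyl group and a hydrogen. H7 and H2 are the two hydrogens that leave this molecule. C7-H7 breaks and H7 ends on C8 in the new bond C8-H7. O2-H2 breaks and H2 ends on O6 in the new bond O6-H2. C8-O6 drops to a single bond and C7-O2 rises to a double bond. At the saddle point C7, H7, C8, O6, H2 and O2 form a ring of six atoms. The products are methanol, `[CH3:8][OH:6]`, in which C8 bears three hydrogens and O6 bears the former H2, and the amide `CC(O)[C:7](N)=[O:2]`, in which C7 bears the amino group, the doubly bonded O2 and the neighbouring carbon, and no hydrogen. Geometries from B3LYP-D3(BJ)/def2-SVP; on them electronic energies in the gas phase, barriers from the separated molecules. This step's barrier reads 12.0 kcal/mol at B3LYP-D3(BJ)/def2-SVP and 21.9 kcal/mol at ωB97M-V/def2-TZVP, a move by +9.9 kcal/mol. For that change the class's median is +9.1 kcal/mol over 30 steps computed alike; eight of ten lie between +8.1 kcal/mol and +10.1 kcal/mol; this step lies inside that span. For a next step computed alike expect the barrier at ωB97M-V/def2-TZVP within 1.0 kcal/mol of its barrier at B3LYP-D3(BJ)/def2-SVP plus the class's median: in the class itself that held for eight of ten or more of the steps. If nothing is added, this step's barrier at B3LYP-D3(BJ)/def2-SVP is 9.9 kcal/mol off the one at ωB97M-V/def2-TZVP; adding the median gives 21.1 kcal/mol and leaves 0.8 kcal/mol: within the allowance. The 30 steps counted include this step.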